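Start with what sits on the reacting atoms in `C/[N:9]=[CH:6]\O.C[CH2:5][CH3:2]>>C[CH:5]=[CH2:2].C[NH:9][CH2:6]O`: N9 carries a methyl group, C6 carries a hydroxyl group and one hydrogen, and C5 carries a methyl group. In this step, as in every member of its class, a carbon-hydrogen bond forms, a hydrogen-nitrogen bond forms, two carbon-hydrogen bonds break, a carbon-carbon single bond becomes a double bond and a carbon-nitrogen double bond becomes a single bond; the members are steps that start from two molecules, all from a public data set and recomputed here. The class takes in which changing bonds share an atom and leaves out all else in a structure; in size the members go up to 9 non-hydrogen atoms. The nitrogen-containing molecule has a double bond between C6 and N9, N9 bears no hydrogen, and as drawn the methyl and hydroxyl groups lie on the same side of that double bond. The other molecule is propane: C5 is its central carbon, bearing H5 and one further hydrogen, and C2 is an end carbon, bearing H2 and two further hydrogens. Neither molecule carries a formal charge. C5-H5 breaks and H5-C6 forms. C2-H2 breaks and H2-N9 forms. C5-C2 rises to a double bond and C6-N9 drops to a single bond. At the saddle point the reacting atoms form a ring of six atoms, in the order C5, H5, C6, N9, H2, C2. Propene, one product, has its new double bond between C5 and C2. C5 now bears one hydrogen and C2 two. In the other product N9 now bears the former H2 and C6 now bears the former H5, which gives C6 two hydrogens beside its hydroxyl group. The two barriers are taken from the separated molecules; one level serves throughout, B3LYP-D3(BJ)/def2-SVP, for geometries and harmonic frequencies too; free energies are for ideal gases at 1 atm each, 298.15 K; in this class two molecules meet at the saddle point. Zero-point energy, thermal enthalpy and entropy all change on the way up; the first two changes, and minus the temperature times the third, make the electronic barrier a free energy of activation. A correction of +8.5 kcal/mol leads from this step's barrier of 52.4 kcal/mol in electronic energy to 60.9 kcal/mol in free energy. Two molecules become one unit at the saddle point, so free motion turns into vibration: the entropy term alone comes to +12.6 kcal/mol. Among 43 steps of this class the correction runs from +7.4 kcal/mol to +9.4 kcal/mol in four cases of five, with +8.6 kcal/mol as its median; the step told here lies inside that range. A margin of 1.2 kcal/mol around the electronic barrier plus 8.6 kcal/mol took in at least four in five of these steps: keep it for a further step. Tried on this step: 52.4 kcal/mol and 8.6 kcal/mol add up to 61.0 kcal/mol; the calculation gives 60.9 kcal/mol: 0.1 kcal/mol off, inside the margin. With the geometries unchanged, a better level, ωB97M-V/def2-TZVP, gives this step an electronic barrier of 60.9 kcal/mol.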